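I start with what the forecaster could see. It had the two structures, the bonds that change, the method and the medium. It had no number of the calculation.

The reactant is `C[C:9](=[O:2])[C:5](C)=[C:6]=N`. The product is `[H]/N=[C:6]1\[O:2][C:9](C)=[C:5]1C`. I read the change off the drawings. O2 is the oxygen of the acetyl group. C9 is its carbon. C5 carries a methyl group and joins C9 to C6. C6 is the middle carbon of the cumulated unit that ends in nitrogen. C6-O2 forms. That closes a ring of four atoms, which are O2, C9, C5 and C6. In the drawings C9-O2 drops to a single bond. C9-C5 rises to a double bond. C5-C6 drops to a single bond. The nitrogen stays outside the ring, doubly bonded to C6.

Now the forecaster's reasoning, kept short. The forecaster pictured the oxygen swinging onto the middle carbon of the cumulated unit. The forecaster reasoned that the nitrogen lone pair feeds back into that carbon and weakens it as an electrophile. It reasoned that the closure should therefore be costly. The small ring product was expected to lie above the reactant in energy. The forecaster concluded that the saddle point should come late, and that the new carbon-oxygen bond should already be short there.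

I commit to the same questions and go through them with the calculation. The geometry comes before the energy. The calculation gives C6-O2 measuring 1.93 Å at the transition state. The ring is closed with C6-O2 measuring 1.44 Å at the product end of the path. The saddle point has a single imaginary frequency of 393i cm-1.

How far has the bonding moved there? A convention comes in here: charges are IAO charges and bond orders are Wiberg bond orders in the IAO basis, at B3LYP-D3(BJ)/def2-SVP. The calculation gives a bond order of 0.42 for C6-O2 at the transition state. Around the ring it gives a bond order of 1.22 for C5-C6, a bond order of 1.36 for C9-C5 and a bond order of 1.34 for C9-O2. On progress, C6-O2 stands at 43% of its change in bond order. On the shape of the path, along the path the bonds change in one stage.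

What about the charges on the two atoms that join? The calculation starts with C6 with a charge of 0.27 e at the reactant end of the path and O2 with a charge of -0.44 e. At the saddle point it gives C6 with a charge of 0.36 e at the transition state and O2 with a charge of -0.48 e.

Now the energy. The convention for it: barriers are counted from the minimum at the reactant end of the path; unless something else is named they are given in electronic energy, in the gas phase, at M06-2X/def2-TZVP//B3LYP-D3(BJ)/def2-SVP. The calculation gives a barrier of 25.1 kcal/mol in electronic energy above the minimum at the reactant end of the path at M06-2X/def2-TZVP//B3LYP-D3(BJ)/def2-SVP in the gas phase. For the whole step it gives a reaction energy of 10.6 kcal/mol in electronic energy between the minima at the two ends of the path at M06-2X/def2-TZVP//B3LYP-D3(BJ)/def2-SVP in the gas phase.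

I take the guesses one by one. On the climb: the blind forecast of 27.0 kcal/mol for the barrier in electronic energy above the minimum at the reactant end of the path at M06-2X/def2-TZVP//B3LYP-D3(BJ)/def2-SVP in the gas phase came out 1.9 kcal/mol too high, which counts as a hit. On the new bond: the blind forecast of 1.90 Å for C6-O2 at the transition state came out 0.03 Å too short, which counts as a hit. On the place of the saddle point: the blind forecast that the transition state would be late does not hold: the saddle point is central.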